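Two groups mark the reacting atoms of `FC(F)[c:9]1nc[cH:3][n:2][n:7]1.COc1cccc([C:5]#[CH:1])c1>>COc1cccc(-[c:5]2[cH:3]cn[c:9](C(F)F)[cH:1]2)c1.[N:2]#[N:7]`. In the six-membered ring with three nitrogen atoms, C9 carries the difluoromethyl group and is bonded to N7, whereas C3 carries a hydrogen atom and is bonded to N2. N2 and N7 are neighbours, and the two carbon atoms that bear them lie across the ring from each other. In the other partner, C1 is the terminal carbon of the alkyne and still holds its hydrogen atom, while C5 bears the methoxyphenyl ring. Two new bonds are needed, C9-C1 and C3-C5, and two bonds must break, C9-N7 and N2-C3. N2 and N7 leave as dinitrogen. The remaining atoms make up a new six-membered ring with one nitrogen atom, in which C9 keeps the difluoromethyl group and C5 keeps the methoxyphenyl ring.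

The step drawn here, read from left to right, is a Diels-Alder reaction of a triazine or pyridazine with an alkyne in which dinitrogen leaves in the same kinetic step. From the saddle point the path followed at this level leads down to the aromatic ring and dinitrogen and passes the bicyclic adduct's geometry without stopping at a minimum.

The saddle point and the minima on both sides were optimised at B3LYP-D3(BJ)/def2-SVP in the gas phase, and each other level is a single point on those structures. How high is the barrier at the geometry's own level, and what number does each other level give? For the energies, unless something else is named, an energy here is an electronic energy at B3LYP-D3(BJ)/def2-SVP in the gas phase and a barrier is counted from the complex of the two partners. The saddle point lies at a barrier of 27.2 kcal/mol above the complex of the two partners, in electronic energy at B3LYP-D3(BJ)/def2-SVP in the gas phase. A single point with the dispersion term left out returns a barrier of 25.4 kcal/mol above the complex of the two partners, in electronic energy at B3LYP/def2-SVP//B3LYP-D3(BJ)/def2-SVP in the gas phase. A change of functional and basis set at once brings a barrier of 22.2 kcal/mol above the complex of the two partners, in electronic energy at PBE0-D3(BJ)/def2-TZVP//B3LYP-D3(BJ)/def2-SVP in the gas phase. Next stands a barrier of 30.0 kcal/mol above the complex of the two partners, in electronic energy at ωB97X-D/def2-SVP//B3LYP-D3(BJ)/def2-SVP in the gas phase. A change of basis set alone then brings a barrier of 30.2 kcal/mol above the complex of the two partners, in electronic energy at ωB97X-D/def2-TZVP//B3LYP-D3(BJ)/def2-SVP in the gas phase.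

Now the reaction energies. The geometry's own level assigns the step a reaction energy that comes to -93.6 kcal/mol between the minima at the two ends of the path, in electronic energy at B3LYP-D3(BJ)/def2-SVP in the gas phase. With the dispersion term left out, the step has a reaction energy that comes to -97.5 kcal/mol between the minima at the two ends of the path, in electronic energy at B3LYP/def2-SVP//B3LYP-D3(BJ)/def2-SVP in the gas phase. The next single point returns a reaction energy that comes to -98.1 kcal/mol between the minima at the two ends of the path, in electronic energy at PBE0-D3(BJ)/def2-TZVP//B3LYP-D3(BJ)/def2-SVP in the gas phase. The one after it returns a reaction energy that comes to -96.2 kcal/mol between the minima at the two ends of the path, in electronic energy at ωB97X-D/def2-SVP//B3LYP-D3(BJ)/def2-SVP in the gas phase. The final single point returns a reaction energy that comes to -98.5 kcal/mol between the minima at the two ends of the path, in electronic energy at ωB97X-D/def2-TZVP//B3LYP-D3(BJ)/def2-SVP in the gas phase.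

What separates each barrier from that of the geometry's own level? For the dispersion term, at B3LYP-D3(BJ)/def2-SVP, in electronic energy, the D3(BJ) dispersion term raises the barrier, counted from the complex of the two partners, by 1.8 kcal/mol. The next comparison concerns the change of functional and basis set: from B3LYP-D3(BJ)/def2-SVP to PBE0-D3(BJ)/def2-TZVP//B3LYP-D3(BJ)/def2-SVP the barrier, counted from the complex of the two partners, falls by 5.0 kcal/mol; both barriers are in electronic energy in the gas phase. For the third functional, from B3LYP-D3(BJ)/def2-SVP to ωB97X-D/def2-SVP//B3LYP-D3(BJ)/def2-SVP the barrier, counted from the complex of the two partners, rises by 2.8 kcal/mol; both barriers are in electronic energy in the gas phase. With the change of basis set added, from B3LYP-D3(BJ)/def2-SVP to ωB97X-D/def2-TZVP//B3LYP-D3(BJ)/def2-SVP the barrier, counted from the complex of the two partners, rises by 3.0 kcal/mol; both barriers are in electronic energy in the gas phase.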